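`C[N+:5]([CH-:3][C:4](Cl)=[CH2:7])=[CH2:8]>>C[N:5]1[CH:3]=[C:4](Cl)[CH2:7][CH2:8]1`

`C[N+:5]([CH-:3][C:4](C1CCC1)=[CH2:7])=[CH2:8]>>C[N:5]1[CH:3]=[C:4](C2CCC2)[CH2:7][CH2:8]1`

Taken from left to right as drawn, each of the two reactions is a 1,5-electrocyclisation of a C-vinyl azomethine ylide.

The chloro member and the cyclobutyl member share one open chain of five atoms, C8, N5, C3, C4 and C7, and each turns that chain into a ring. On the left-hand side of each reaction, N5 bears a positive formal charge and is doubly bonded to the methylene end C8. C3 bears a negative formal charge and is singly bonded to N5 and to C4, and C4 is doubly bonded to the methylene end C7. On the right-hand side stands a five-membered ring of N5, C3, C4, C7 and C8, and both formal charges are gone. The right-hand side has one bond that the left-hand side lacks: C7-C8 forms and closes the ring. No connection between two atoms is gone. Between atoms that stay bonded, N5-C8 drops to a single bond, C4-C7 drops to a single bond, and C3-C4 rises to a double bond.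

The one group changed between the members is the substituent on C4: a chlorine atom in the chloro member, and a cyclobutyl group, bound through one of its ring carbons, in the cyclobutyl member. On the left-hand side this group sits on C4, an atom whose bonds change, next to C7, one end of the new bond. On the right-hand side it sits on the same atom, now a ring atom between C3 and C7.

Structures are not part of the comparison: reactants and products are those of B3LYP-D3(BJ)/def2-SVP, and so are the harmonic frequencies; neither the level nor the medium changes: each number is a reaction energy at B3LYP-D3(BJ)/def2-SVP in the gas phase; a reaction energy is, for both members, the difference between the reactant and the product, each at its lowest located minimum, left-hand side subtracted from right-hand side; reaction energies are ranked with their signs, the more negative being the lower, and not ranked at 1.0 kcal/mol or less apart; free energy is meant at 298.15 K, with each molecule as an ideal gas at 1 atm.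

For the reaction energy in electronic energy the calculation returns -36.3 kcal/mol for the chloro member and -39.6 kcal/mol for the cyclobutyl member; the difference comes to 3.3 kcal/mol, and the lower value belongs to the cyclobutyl member.

In free energy, -33.2 kcal/mol is computed as the reaction energy of the chloro member, -36.8 kcal/mol as that of the cyclobutyl member; the difference comes to 3.6 kcal/mol, and the lower value belongs to the cyclobutyl member.

Run the cyclobutyl member's reaction forwards and the chloro member's backwards, on paper: the energy of that exchange is the cyclobutyl member's reaction energy less the chloro member's.

The step from electronic energy to free energy changes the reaction energy of the chloro member by +3.1 kcal/mol and that of the cyclobutyl member by +2.8 kcal/mol; the difference was -3.3 kcal/mol and becomes -3.6 kcal/mol: a change of 0.3 kcal/mol.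

Within the class (154 counted pairs from 112 reactions), signs aside, the median is 2.7 kcal/mol for a reaction energy's shift and 0.3 kcal/mol for a difference's change, and 0.8 kcal/mol bounds the change in eight pairs out of ten; of 132 pairs with a lower member in electronic energy, that member is still the lower in free energy in 125, the other one in none, and the call is too close in 7; this pair is one of the pairs counted for the class.

If a pair is a new one of this class, estimate the difference in free energy by the one in electronic energy; eight times out of ten the two lie within 0.8 kcal/mol; in 125 of the 132 ranked pairs the lower member stays the same; a difference changes by 0.3 kcal/mol in the median, a reaction energy on its own shifts by 2.7 kcal/mol: at least twice as much; what is measured is the change of the kind of energy, not the error of the harmonic treatment.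

Carried over unchanged, this pair's difference would be off by 0.3 kcal/mol, within the 0.8 kcal/mol allowed; and the cyclobutyl member keeps the lower reaction energy from electronic energy to free energy.

How often such an estimate holds was counted on some computed cases of the class; for further cases it may hold less often.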